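Notes to self, starting from the drawing. Reactant: `CC(=O)[N:5]1[CH2:9][CH:1]=[C:8]1c1ccccc1Cl`. It holds a four-membered ring with one nitrogen and three carbons. Going round it, the atoms are N5, C9, C1 and C8, and then N5 again. N5 carries the acetyl group, which gives it three carbon neighbours: the acetyl carbon, C9 and C8. C9 is a ring methylene, bonded to N5 and C1. C1 carries one hydrogen and shares the ring double bond with C8. C8 has no hydrogen; it is bonded to N5 and carries a phenyl ring, and that phenyl ring has a chlorine on the carbon next to the one attached to C8.

Product: `CC(=O)/[N:5]=[C:8](\c1ccccc1Cl)[CH:1]=[CH2:9]`. The four-membered ring is gone. N5 still carries the acetyl group and C8 still carries the chlorinated phenyl ring. C9 is now a methylene end, bonded to C1 by a double bond, and N5 is double-bonded to C8.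

The step drawn here, read from left to right, is a ring opening of N-acyl-2-azetines to N-acyl-1-azadienes.

Reading across the two drawings, one bond breaks: N5-C9. No two atoms that were apart become bonded. N5-C8 rises to a double bond, C1-C9 rises to a double bond, and C8-C1 drops to a single bond.

Conventions for everything below: here the level is B3LYP-D3(BJ)/def2-SVP in the gas phase, energies are told in electronic energy and a barrier is measured from the minimum at the reactant end of the path, save where something else is named. Also, the charges are IAO charges and the bond orders are of Wiberg's kind, in the IAO basis.

The bond to watch is N5-C9, the one link that is lost. In the calculation, at 2% of the stretch of the path in which the bonds change, the electronic energy at B3LYP-D3(BJ)/def2-SVP in the gas phase is 16.5 kcal/mol above the minimum at the reactant end of the path, with N5-C9 at 1.62 Å (bond order 0.91).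

Keep C8 and C1 in view as well, the two carbons of the drawn ring double bond.

Where does the transition state lie? 53% of the stretch of the path in which the bonds change lies before the transition state.

How far has N5-C9 changed at the transition state? At the transition state the breaking bond stands at 45% of its change in bond order; under 40% counts as early and over 60% as late, so it is central; the per cent of the stretch measures something else, the place on the way.

And where along the stretch does N5-C9 reach the midpoint of its change? N5-C9 reaches half of its change at 56% of the stretch of the path in which the bonds change.

How high is the barrier? The calculation gives a barrier of 37.0 kcal/mol at B3LYP-D3(BJ)/def2-SVP in the gas phase, in electronic energy, above the minimum at the reactant end of the path. Beside it stands a barrier of 38.7 kcal/mol at ωB97M-V/def2-TZVP//B3LYP-D3(BJ)/def2-SVP in the gas phase, in electronic energy, above the minimum at the reactant end of the path.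

The path has a single stage.

Back to N5-C9 once more: at 76% of the stretch of the path in which the bonds change, the electronic energy at B3LYP-D3(BJ)/def2-SVP in the gas phase is 30.9 kcal/mol above the minimum at the reactant end of the path, with N5-C9 at 2.18 Å (bond order 0.28).

At 76% of that stretch the path is not yet at its end: the energy there lies 40.7 kcal/mol above the minimum at the product end of the path.

Between the two minima the calculation has a -9.8 kcal/mol reaction energy at B3LYP-D3(BJ)/def2-SVP in the gas phase, in electronic energy, between the minima at the two ends of the path.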